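`CC(=O)[C:2]#[N+:1][S-:9].c1csc([CH:4]=[O:7])c1`

Two bonds have to be made in this step, C2-C4 and S9-O7, and the drawing marks no bond that breaks outright. The reaction as drawn is `CC(=O)[C:2]#[N+:1][S-:9].c1csc([CH:4]=[O:7])c1>>CC(=O)[C:2]1=[N:1][S:9][O:7][C@@H:4]1c1cccs1`. The step drawn here, read from left to right, is a 1,3-dipolar cycloaddition of a nitrile sulfide to a carbonyl group. This way round is computed here as a rival to the other one; whether partners of these two kinds take it in an experiment is not said here.

In `CC(=O)[C:2]#[N+:1][S-:9]` an acetyl group is attached to C2, C2 is triply bonded to N1, and N1 carries the terminal S9. The drawing places a formal positive charge on N1 and a formal negative charge on S9. In `[O:7]=[CH:4]c1cccs1` a thiophene ring carries the carbonyl group, whose carbon is C4 and whose oxygen is O7; C4 also bears one hydrogen atom. On the right stands `CC(=O)[C:2]1=[N:1][S:9][O:7][C@@H:4]1c1cccs1`, which contains a five-membered ring and no formal charges. C2 is joined to C4 and S9 to O7, so the ring closes through C2, N1, S9, O7 and C4. The new bond C2-C4 links the two carbon atoms, and the new bond S9-O7 links the sulfur atom to the former carbonyl oxygen. C2-N1 drops to a double bond, and C4-O7 drops to a single bond. The acetyl group stays on C2, the thiophene ring stays on C4, and C4 becomes a stereocentre.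

The drawn structures leave the energy profile open, and with it the height of the barrier and the place of the transition state on the path. Unless something else is named, an energy here is an electronic energy at B3LYP-D3(BJ)/def2-SVP in the gas phase, and a barrier is counted from the complex of the two partners. The bond orders are of Wiberg's kind, in the IAO basis. The atoms to watch are C2 with C4 and S9 with O7. At 1% of the stretch of the path in which the bonds change the electronic energy at B3LYP-D3(BJ)/def2-SVP in the gas phase is 6.4 kcal/mol above the complex of the two partners, with C2-C4 at 2.48 Å (bond order 0.06), S9-O7 at 2.84 Å (0.04).

Where does the transition state lie on this path? The transition state comes at 48% of the stretch of the path in which the bonds change. How high is the barrier there? The calculation gives a barrier of 18.1 kcal/mol in electronic energy above the complex of the two partners at B3LYP-D3(BJ)/def2-SVP in the gas phase. Beside it stands a barrier of 19.6 kcal/mol in electronic energy above the complex of the two partners at ωB97M-V/def2-TZVP//B3LYP-D3(BJ)/def2-SVP in the gas phase. How far have the bond changes come at this transition state? Judged by how far the bond changes have come at the transition state, 40% on average (under 40% early, over 60% late), the transition state is central; the per cent of the stretch says where it lies on the way, which is another measure. The path has a single stage.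

Towards the product side, the bonds to read are again C2-C4 and S9-O7. At 99% of the stretch of the path in which the bonds change the electronic energy at B3LYP-D3(BJ)/def2-SVP in the gas phase is 2.0 kcal/mol below the complex of the two partners, with C2-C4 at 1.55 Å (bond order 0.93), S9-O7 at 1.93 Å (0.77). At 99% of that stretch the path is not yet at its end: the energy there lies 6.2 kcal/mol above the minimum at the product end of the path. The step has a reaction energy in electronic energy between the minima at the two ends of the path at B3LYP-D3(BJ)/def2-SVP in the gas phase that comes to -8.2 kcal/mol. B3LYP-D3(BJ)/def2-SVP puts this step's reaction energy too high: on the same geometries ωB97M-V/def2-TZVP gives -24.3 kcal/mol.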